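`FC(F)(F)C[C:8](CC(F)(F)F)=[S:1].C[C:4](=[O:6])[O:2][OH:7]`

Look at the two molecules as drawn, class. In the first, C8 carries two methylene groups, each capped by a trifluoromethyl group, and C8 is double-bonded to S1, so S1 stands at the end of the molecule with nothing else on it. In the second, a peracid, O7 bears H7 and is joined to O2; O2 is joined to C4, and C4 carries a methyl group and the doubly bonded O6.

Now the whole step: `FC(F)(F)C[C:8](CC(F)(F)F)=[S:1].C[C:4](=[O:6])[O:2][OH:7]>>FC(F)(F)C[C:8](CC(F)(F)F)=[S:1]=[O:7].C[C:4]([OH:6])=[O:2]`. What must change? Two bonds form, S1-O7 and H7-O6, and two break, O7-H7 and O7-O2. On the peracid's side, O2-C4 gains double-bond character and C4-O6 drops to a single bond. The step drawn here, read from left to right, is an oxidation of a thiocarbonyl compound at sulfur to a sulfine (a thiocarbonyl oxide) by a peracid.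

How high is the barrier of this step, and how far does that number differ from one level of theory to another? The saddle point and the minima on both sides were optimised at B3LYP-D3(BJ)/def2-SVP, and every other level you meet today is a single point on those geometries. Here the level is B3LYP-D3(BJ)/def2-SVP in the gas phase, energies are told in electronic energy and a barrier is measured from the separated molecules, save where something else is named.

We take the shifts before the barriers. Begin with the level that keeps the geometry's functional and takes a different basis set: going from B3LYP-D3(BJ)/def2-SVP to B3LYP-D3(BJ)/def2-TZVP//B3LYP-D3(BJ)/def2-SVP, in electronic energy in the gas phase, moves the barrier, counted from the separated molecules, by 0.1 kcal/mol: the two values count as about the same. Next stands a different functional with a different basis set again: going from B3LYP-D3(BJ)/def2-SVP to M06-2X/6-31G(d)//B3LYP-D3(BJ)/def2-SVP, in electronic energy in the gas phase, raises the barrier, counted from the separated molecules, by 14.7 kcal/mol. That functional then takes the basis set of our opening shift: going from B3LYP-D3(BJ)/def2-SVP to M06-2X/def2-TZVP//B3LYP-D3(BJ)/def2-SVP, in electronic energy in the gas phase, raises the barrier, counted from the separated molecules, by 14.9 kcal/mol. A third functional remains, on that same basis set: going from B3LYP-D3(BJ)/def2-SVP to ωB97M-V/def2-TZVP//B3LYP-D3(BJ)/def2-SVP, in electronic energy in the gas phase, raises the barrier, counted from the separated molecules, by 11.5 kcal/mol.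

And the barriers themselves? On the geometries optimised at B3LYP-D3(BJ)/def2-SVP, the saddle point's and those of the minima on both sides, the barrier in electronic energy above the separated molecules in the gas phase comes to 8.6 kcal/mol at B3LYP-D3(BJ)/def2-SVP, 8.5 kcal/mol at B3LYP-D3(BJ)/def2-TZVP, 23.3 kcal/mol at M06-2X/6-31G(d), 23.5 kcal/mol at M06-2X/def2-TZVP and 20.1 kcal/mol at ωB97M-V/def2-TZVP.

What about the energy between the two sides of the drawn step? Start from a reaction energy of -40.8 kcal/mol between the separate, relaxed molecules of the two sides, in electronic energy at B3LYP-D3(BJ)/def2-SVP in the gas phase. Then you meet a reaction energy of -53.6 kcal/mol between the separate, relaxed molecules of the two sides, in electronic energy at B3LYP-D3(BJ)/def2-TZVP//B3LYP-D3(BJ)/def2-SVP in the gas phase. Next stands a reaction energy of -38.2 kcal/mol between the separate, relaxed molecules of the two sides, in electronic energy at M06-2X/6-31G(d)//B3LYP-D3(BJ)/def2-SVP in the gas phase. The calculation closes with a reaction energy of -52.2 kcal/mol between the separate, relaxed molecules of the two sides, in electronic energy at M06-2X/def2-TZVP//B3LYP-D3(BJ)/def2-SVP in the gas phase and a reaction energy of -52.2 kcal/mol between the separate, relaxed molecules of the two sides, in electronic energy at ωB97M-V/def2-TZVP//B3LYP-D3(BJ)/def2-SVP in the gas phase.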